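The forecaster thought of a bent dipole and a triple bond on seeing the structures. Here is the step as drawn: `Brc1ccc(/[CH:7]=[S+:4]/[O-:8])cc1.C[C:5]#[C:2]Br>>C[C:5]1=[C:2](Br)[O:8][S:4][C@@H:7]1c1ccc(Br)cc1`. The step drawn here, read from left to right, is a 1,3-dipolar cycloaddition of a sulfine (a thiocarbonyl oxide) to an alkyne. Partner A is `[O-:8]/[S+:4]=[CH:7]/c1ccc(Br)cc1`, which bears S4, C7 and O8, and partner B is `C[C:5]#[C:2]Br`, which bears C2 and C5.

What can be read off the drawing? S4 carries a formal positive charge and O8 a formal negative one. C7 bears a hydrogen and a bromophenyl ring, C5 bears a methyl group, and C2 bears a bromine. Two bonds form, C7-C5 and O8-C2. C7-S4 drops to a single bond, and the product keeps a double bond between C5 and C2. The five-membered ring of the product contains C5, C2, O8, S4 and C7.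

How high should the climb be? The forecaster reasoned that the alkyne would have to bend at both ends and lose its linear shape. It also expected the dipole to distort. Those costs should raise the barrier, but the forecaster judged sulfines to be quite reactive dipoles, probably mistakenly, as they are usually sluggish in that role. It guessed a figure from these two opposing pulls.

How far apart should the reacting ends stand at the saddle point? The forecaster reasoned that C7 would be the softer, more polarizable end of the dipole. It expected C7 to attack C5, with the inductive pull of the bromine on C2 making C5 more electrophilic. The forecaster judged O8 to be a harder and less willing partner for an alkyne carbon. It expected the C7-C5 distance to be the shorter of the two and the O8-C2 distance to be noticeably longer.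

What should the saddle point look like as a whole? The forecaster concluded that both partners would be partly distorted and that the ring would be partly assembled. It expected a transition state central between reactant and product.

The distances come first. The optimised structure has C7-C5 at 2.30 Å at the transition state. The forecast of 2.20 Å for C7-C5 was 0.10 Å too short, which counts as a hit. For the bond from the oxygen end, the calculation has O8-C2 at 2.13 Å. The forecast of 2.48 Å for O8-C2 was 0.35 Å too long. The product ring has C7-C5 at 1.52 Å at the product end of the path and O8-C2 at 1.35 Å.

How many stages does the path have? The path has a single stage.

How far have the bonds come at the saddle point? The bond orders are of Wiberg's kind, in the IAO basis and the charges are IAO charges, at B3LYP-D3(BJ)/def2-SVP. The new bonds carry a C7-C5 bond order of 0.29 at the transition state and an O8-C2 bond order of 0.29. The bonds already present in the partners show a C5-C2 bond order of 2.41, a C7-S4 bond order of 1.30 and an O8-S4 bond order of 1.16. C7-C5 has made 30% of its change in bond order, and O8-C2 has made 27% of its change in bond order. On average the two forming bonds stand at 28% of their change in bond order. The blind forecast that the transition state would be central does not hold: this is an early transition state.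

Where does the charge stand on the four atoms that join? The oxygen end of partner A shows -0.76 e on O8 at the reactant end of the path beside -0.69 e on O8 at the transition state. Its carbon end shows -0.37 e on C7 at the reactant end of the path beside -0.29 e on C7 at the transition state. The bromine-bearing carbon of partner B shows -0.22 e on C2 at the reactant end of the path beside -0.12 e on C2 at the transition state. Its methyl-bearing carbon shows -0.04 e on C5 at the reactant end of the path beside -0.08 e on C5 at the transition state.

Which frontier orbitals face each other across the smallest gap? Partner A has the HOMO of partner A at -6.3 eV at B3LYP-D3(BJ)/def2-SVP and the LUMO of partner A at -2.8 eV at B3LYP-D3(BJ)/def2-SVP. Partner B has the HOMO of partner B at -6.9 eV at B3LYP-D3(BJ)/def2-SVP and the LUMO of partner B at 0.3 eV at B3LYP-D3(BJ)/def2-SVP. The gap from the HOMO of partner A to the LUMO of partner B at B3LYP-D3(BJ)/def2-SVP, 6.6 eV, is larger than the gap from the HOMO of partner B to the LUMO of partner A at B3LYP-D3(BJ)/def2-SVP, 4.1 eV.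

That leaves the energies. The level is B3LYP-D3(BJ)/def2-TZVP//B3LYP-D3(BJ)/def2-SVP in the gas phase and the energies are given in electronic energy, unless something else is named; a barrier is counted from the separated molecules. Across the whole step, the calculation arrives at a reaction energy in electronic energy between the separate, relaxed molecules of the two sides at B3LYP-D3(BJ)/def2-TZVP//B3LYP-D3(BJ)/def2-SVP in the gas phase that comes to -46.8 kcal/mol.

What does a surrounding medium do to the climb? Going from the gas phase to the SMD (solvation model based on density) continuum model of toluene at B3LYP-D3(BJ)/def2-SVP, in electronic energy, raises the barrier, counted from the separated molecules, by 1.4 kcal/mol. Going from the gas phase to the SMD (solvation model based on density) continuum model of acetonitrile at B3LYP-D3(BJ)/def2-SVP, in electronic energy, raises the barrier, counted from the separated molecules, by 1.6 kcal/mol.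

And how high is the climb itself? In the calculation, keeping the structures of the saddle point and of the minima on both sides as B3LYP-D3(BJ)/def2-SVP gave them, the barrier in electronic energy above the separated molecules in the gas phase is 11.6 kcal/mol at B3LYP-D3(BJ)/def2-SVP, 15.2 kcal/mol at M06-2X/6-31G(d), 16.8 kcal/mol at ωB97X-D/def2-SVP, 23.9 kcal/mol at ωB97X-D/def2-TZVP and 18.4 kcal/mol at B3LYP-D3(BJ)/def2-TZVP. The blind forecast of 19.0 kcal/mol for the barrier in electronic energy above the separated molecules at B3LYP-D3(BJ)/def2-TZVP//B3LYP-D3(BJ)/def2-SVP in the gas phase was 0.6 kcal/mol too high, which counts as a hit.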